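Let us start at the reactant end of the path, with the ring still closed, and read the step as drawn: `COC(=O)C[C:4]1=[N:3][C@H:8](C)[CH2:2]1>>COC(=O)C[C:4](/[N:3]=[CH:8]/C)=[CH2:2]`. What do you see on the left? A four-membered ring made of C2, C4, N3 and C8. C4 is joined to N3 by a double bond, and it carries the side chain, a methylene group leading on to the methyl ester. C8 carries a methyl group and a hydrogen. C2 is the ring's methylene carbon, bonded to C4 and to C8. And on the right? An open chain, with the ester side chain still on C4, a methylene end on C2, and the methyl group still on C8.

The step drawn here, read from left to right, is a four-electron ring opening of a 1-azetine.

Now compare the two sides, one bond at a time, and you have your list. C2-C8 breaks. C2-C4 rises to a double bond. N3-C8 rises to a double bond. C4-N3 drops to a single bond. That makes four bonds for you to watch, and one of the four is lost outright.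

Two conventions, and then we walk along the path. Unless something else is named, an energy here is an electronic energy at B3LYP-D3(BJ)/def2-SVP in the gas phase, and a barrier is counted from the minimum at the reactant end of the path. The charges are IAO charges and the bond orders are of Wiberg's kind, in the IAO basis.

Take the atoms C2 and C8, the pair whose bond breaks, and look at them on the climb: at 24% of the stretch of the path in which the bonds change the electronic energy at B3LYP-D3(BJ)/def2-SVP in the gas phase is 30.6 kcal/mol above the minimum at the reactant end of the path, with C2-C8 at 2.01 Å (bond order 0.73).

How high does the top of the climb stand? The calculation gives a 33.0 kcal/mol barrier in electronic energy above the minimum at the reactant end of the path at B3LYP-D3(BJ)/def2-SVP in the gas phase. Beside it stands a 35.5 kcal/mol barrier in electronic energy above the minimum at the reactant end of the path at ωB97M-V/def2-TZVP//B3LYP-D3(BJ)/def2-SVP in the gas phase.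

Where does the transition state lie? The transition state comes at 34% of the stretch of the path in which the bonds change, and judged by how far the bond changes have come, the transition state is central.

How many stages does the path have? The path has a single stage.

And at what point has the breaking bond gone through half of its change? C2-C8 reaches half of its change at 37% of the stretch of the path in which the bonds change.

Now look at C2 and C8 once more: at 100% of the stretch of the path in which the bonds change the electronic energy at B3LYP-D3(BJ)/def2-SVP in the gas phase is 6.8 kcal/mol above the minimum at the reactant end of the path, with C2-C8 at 2.68 Å (bond order 0.10).

The point at 100% of that stretch is not the path's end: its energy stands 13.5 kcal/mol above the minimum at the product end of the path. The calculation finds a reaction energy in electronic energy between the minima at the two ends of the path at B3LYP-D3(BJ)/def2-SVP in the gas phase that comes to -6.7 kcal/mol.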